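As drawn, `CC(C)(C)[C:7]#[N+:6][N-:1]C.FC(F)[C:3]#[CH:5]>>CC(C)(C)[c:7]1[n:6][n:1](C)[cH:5][c:3]1C(F)F` places a tert-butyl group on C7 and a methyl group on N1, while the carbon-carbon triple bond between C3 and C5 carries a difluoromethyl group on C3 and a hydrogen on C5. The step drawn here, read from left to right, is a 1,3-dipolar cycloaddition of a nitrile imine to an alkyne. The new bonds are C7-C3 and N1-C5, and they close a five-membered ring.

The forecaster reasoned that C7 would be the nucleophilic end of the dipole. It expected the difluoromethyl group to make C5 the electron-poor carbon and the natural partner for C7. Joining C7 to C3 should then be a mismatch. The tert-butyl group should also have to approach the carbon bearing the difluoromethyl group. The forecaster expected both effects to push the barrier up. For the reaction energy, the forecaster reasoned that two pi bonds would be traded for two sigma bonds. It expected the new ring to gain stabilization and the charge-separated dipole to give up its cost. It expected the adjacent substituents in the product to take back comparatively little.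

Here the level is ωB97M-V/def2-TZVP//B3LYP-D3(BJ)/def2-SVP in the gas phase, energies are told in electronic energy and a barrier is measured from the separated molecules, save where something else is named. The calculation gives a 2.2 kcal/mol barrier above the separated molecules, in electronic energy at ωB97M-V/def2-TZVP//B3LYP-D3(BJ)/def2-SVP in the gas phase. The blind forecast of 16.0 kcal/mol for the barrier in electronic energy above the separated molecules at ωB97M-V/def2-TZVP//B3LYP-D3(BJ)/def2-SVP in the gas phase was 13.8 kcal/mol too high.

Zero-point energy enters next, with a 3.4 kcal/mol barrier above the separated molecules, in electronic energy with zero-point energy at ωB97M-V/def2-TZVP//B3LYP-D3(BJ)/def2-SVP in the gas phase. Enthalpy comes after it, with a 2.9 kcal/mol barrier above the separated molecules, in enthalpy at ωB97M-V/def2-TZVP//B3LYP-D3(BJ)/def2-SVP in the gas phase. The activation quantity that enters a rate expression is the thermodynamic cost of bringing the reactants to the saddle point at a given temperature and reference pressure. The computed climb on this scale is a 17.1 kcal/mol barrier above the separated molecules, in free energy (harmonic, 1 atm) at ωB97M-V/def2-TZVP//B3LYP-D3(BJ)/def2-SVP in the gas phase. Treating the low modes after Grimme leads to a 17.2 kcal/mol barrier above the separated molecules, in free energy (low modes after Grimme, 1 atm) at ωB97M-V/def2-TZVP//B3LYP-D3(BJ)/def2-SVP in the gas phase. The choice of standard state is the remaining variable, and the harmonic treatment then yields a 15.2 kcal/mol barrier above the separated molecules, in free energy (harmonic, 1 M) at ωB97M-V/def2-TZVP//B3LYP-D3(BJ)/def2-SVP in the gas phase. The same choice with the low modes after Grimme yields a 15.3 kcal/mol barrier above the separated molecules, in free energy (low modes after Grimme, 1 M) at ωB97M-V/def2-TZVP//B3LYP-D3(BJ)/def2-SVP in the gas phase.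

The path ends at the pyrazole `Cn1cc(C(F)F)c(C(C)(C)C)n1`. The step has a reaction energy of -112.8 kcal/mol between the minima at the two ends of the path, in electronic energy at ωB97M-V/def2-TZVP//B3LYP-D3(BJ)/def2-SVP in the gas phase. The geometry method gives a reaction energy of -109.7 kcal/mol between the minima at the two ends of the path, in electronic energy at B3LYP-D3(BJ)/def2-SVP in the gas phase. The separate molecules show a reaction energy of -118.5 kcal/mol between the separate, relaxed molecules of the two sides, in electronic energy at ωB97M-V/def2-TZVP//B3LYP-D3(BJ)/def2-SVP in the gas phase. The blind forecast of -80.0 kcal/mol for the reaction energy in electronic energy between the separate, relaxed molecules of the two sides at ωB97M-V/def2-TZVP//B3LYP-D3(BJ)/def2-SVP in the gas phase was 38.5 kcal/mol too high.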